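Let us begin with the bonds that have to be made and broken in `COC[C:3]1=[C:4](C)[CH2:2][S@@:1](=O)[O:5][CH2:9]1>>COC[C:3]([C:4](C)=[CH2:2])=[CH2:9].O=[S:1]=[O:5]`. Two bonds break, C2-S1 and C9-O5. What has to be made? C2-C4 rises to a double bond, C3-C9 rises to a double bond and O5-S1 rises to a double bond, while C4-C3 drops to a single bond. Now look at the ring of the reactant as drawn: you count six atoms, C3, C4, C2, S1, O5 and C9, with the methyl group on C4 and the methoxymethyl group on C3. What leaves the ring? S1 goes off with O5 and its second oxygen as `O=S=O`, and C2, C4, C3 and C9 stay behind in the diene `C=C(C)C(=C)COC`.

As drawn, from left to right, this step is a retro-hetero-Diels-Alder loss of sulfur dioxide from a sultine to a diene.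

At the saddle point the reacting atoms form a ring of six atoms, and the shape is endo. That saddle point and the minima on both sides were optimised at B3LYP-D3(BJ)/def2-SVP in gas phase; every other level here is a single point on those structures. What does each of the other levels do to the barrier? How high is the barrier at each level? And what of the reaction energy?

One convention holds from here on: energies are given in electronic energy at B3LYP-D3(BJ)/def2-SVP in the gas phase and a barrier is counted from the reactant at its lowest located minimum, unless something else is named. Take the shifts now, one level after another. From B3LYP-D3(BJ)/def2-SVP to M06-2X/def2-TZVP//B3LYP-D3(BJ)/def2-SVP the barrier, counted from the reactant at its lowest located minimum, rises by 4.3 kcal/mol; both barriers are in electronic energy in the gas phase. Turn to the remaining level: from B3LYP-D3(BJ)/def2-SVP to ωB97M-V/def2-TZVP//B3LYP-D3(BJ)/def2-SVP the barrier, counted from the reactant at its lowest located minimum, rises by 3.4 kcal/mol; both barriers are in electronic energy in the gas phase.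

And the barriers themselves, in the same order? For the loss of sulfur dioxide from your ring, the calculation gives a 20.1 kcal/mol barrier in electronic energy above the reactant at its lowest located minimum at B3LYP-D3(BJ)/def2-SVP in the gas phase. Next comes a 24.4 kcal/mol barrier in electronic energy above the reactant at its lowest located minimum at M06-2X/def2-TZVP//B3LYP-D3(BJ)/def2-SVP in the gas phase. The list closes with a 23.5 kcal/mol barrier in electronic energy above the reactant at its lowest located minimum at ωB97M-V/def2-TZVP//B3LYP-D3(BJ)/def2-SVP in the gas phase.

Now you go to the far end of the path, to the diene and sulfur dioxide apart from each other. You start from a 17.0 kcal/mol reaction energy in electronic energy between the separate, relaxed molecules of the two sides at B3LYP-D3(BJ)/def2-SVP in the gas phase. After it stands a 12.3 kcal/mol reaction energy in electronic energy between the separate, relaxed molecules of the two sides at M06-2X/def2-TZVP//B3LYP-D3(BJ)/def2-SVP in the gas phase. The remaining level brings a 10.0 kcal/mol reaction energy in electronic energy between the separate, relaxed molecules of the two sides at ωB97M-V/def2-TZVP//B3LYP-D3(BJ)/def2-SVP in the gas phase.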